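`C[S@:4]([CH2:2][C:8](C=O)=[CH2:1])=[O:7]>>C[S:4][O:7][CH2:1][C:8](C=O)=[CH2:2]`

`C[S@:4]([CH2:2][C:8](c1cccnc1)=[CH2:1])=[O:7]>>C[S:4][O:7][CH2:1][C:8](c1cccnc1)=[CH2:2]`

Each of the two reactions drawn here, read from left to right, is a [2,3]-sigmatropic rearrangement of an allylic sulfoxide or selenoxide (the Mislow-Evans type).

Single change between the two: the group on C8. The formyl member has a formyl group there, the 3-pyridyl member a 3-pyridyl ring, joined to C8 through a ring carbon. Everything else in the two drawings is identical. Each reactant is an allylic sulfoxide: S4 carries a methyl group, O7 and the allyl carbon C2, and the chain runs C2, C8, C1, with C1 a terminal methylene. Both reactions make and break the same bonds. C1-O7 forms and C2-S4 breaks, in the same step. C8-C2 rises to a double bond, C1-C8 drops to a single bond, and S4-O7 drops to a single bond. The reacting atoms C1, C8, C2, S4 and O7 make up a ring of five at the transition state. Position of the varied group, for my own reference: C8 forms and breaks no bond itself, but it is the middle carbon of the allyl unit, right next to C1 and C2, the two carbons that do. Product in each case: an allyl methyl sulfenate ester, with S4 holding the methyl group and O7, O7 bound to C1, and C2 now the terminal methylene on C8, which still bears its group.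

The energies in both media rest on the geometries optimised in the gas phase; no lower barrier is named where the two lie within 1.0 kcal/mol; the zero of both barriers is the reactant at its lowest located minimum; the barriers are given in electronic energy, all of them at B3LYP-D3(BJ)/def2-SVP.

For the formyl member the barrier in the gas phase is 13.2 kcal/mol, for the 3-pyridyl member it is 14.3 kcal/mol; the gap is 1.1 kcal/mol, and the lower barrier is the formyl member's.

In a conductor-like polarizable continuum model of toluene the barrier is 14.2 kcal/mol for the formyl member and 15.6 kcal/mol for the 3-pyridyl member; the formyl member's is the lower by 1.4 kcal/mol.

The formyl member's barrier moves by +1.0 kcal/mol from the gas phase to the conductor-like model of toluene, the 3-pyridyl member's by +1.3 kcal/mol; taken as the 3-pyridyl member's barrier less the formyl member's, the gap is +1.1 kcal/mol in the gas phase and +1.4 kcal/mol in the conductor-like model of toluene, a move of 0.3 kcal/mol.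

Among 156 counted pairs that 125 reactions of the class form, a barrier's move has a median size of 1.5 kcal/mol, a gap's move one of 0.2 kcal/mol, and eight of ten gaps move by no more than 0.6 kcal/mol; of the 86 pairs whose gap is called in the gas phase, the order in the conductor-like model of toluene is the same in 77, the reverse in none and too close to call in 9; the count takes in this pair too.

Where a further pair of the class comes in, the gap in the gas phase stands for the gap in the conductor-like model of toluene, give or take 0.6 kcal/mol in eight cases of ten; a barrier by itself moves by 1.5 kcal/mol in the median, at least twice as far as a gap (0.2 kcal/mol); none of these numbers says how accurate the continuum model is.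

Worked on this pair: a move of 0.3 kcal/mol, within the allowance of 0.6 kcal/mol; the pair's order holds: the formyl member has the lower barrier in the gas phase and in the conductor-like model of toluene.

How often such an estimate holds was counted on some computed cases of the class; for further cases it may hold less often.

A basis as small as def2-SVP describes oxidised sulfur poorly. B3LYP-D3(BJ)/def2-SVP puts the gas-phase barriers too low: on the same geometries ωB97M-V/def2-TZVP gives 24.2 kcal/mol for the formyl member and 26.4 kcal/mol for the 3-pyridyl member.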